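Start with what is drawn. One partner is `CC(C)=CO`, with labels `C[C:1](=[CH:6]O)[CH3:7]`. Its double bond runs between C1 and C6. C6 carries the hydroxyl group and one hydrogen. C1 carries two methyl groups, and one of these is C7 with the hydrogen H7 on it. The other partner is the imine `[H]/N=C\C`, with labels `[H]/[N:4]=[CH:2]\C`. Its carbon C2 bears a methyl group and a hydrogen, and its nitrogen N4 bears one hydrogen. The product is `C=C(C)C(O)C(C)N`, an amino alcohol with a terminal methylene end.

Comparing the two sides gives the list of changes. C6-C2 forms and H7-N4 forms. C7-H7 breaks. C1-C6 drops to a single bond, C7-C1 rises to a double bond, and C2-N4 drops to a single bond. The reacting atoms form a ring of six at the transition state.

What would one expect from these structures alone? The forecaster reasoned that all the changes belong to one cyclic array, so the path should run in a single stage with no intermediate. It reasoned that the hydroxyl group pushes electron density toward C6 (a mistake, since in an enol it enriches the far carbon, here C1), and that C2 would be the electrophilic end of the imine. On this assumed polarity the forecaster expected C6-C2 to change before C7-H7, with the hydrogen transfer expected to catch up afterwards. The forecaster thought that breaking a strong bond from carbon to hydrogen and organising the ring would cost energy, while the supposed polar pairing should ease that cost. The transition state was expected to lie centrally between the complex and the product.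

Now walk the path. Two conventions come in here: what follows is electronic energy at B3LYP-D3(BJ)/def2-SVP in the gas phase wherever nothing else is named, with each barrier counted from the complex of the two partners. Likewise, the bond orders are of Wiberg's kind, in the IAO basis and the charges are IAO charges.

Look at the reactant end, at the two gaps that are to close and at the bond that still keeps H7 on C7. There, 2% into the stretch of the path in which the bonds change, the electronic energy at B3LYP-D3(BJ)/def2-SVP in the gas phase stands at 9.5 kcal/mol above the complex of the two partners; C6-C2 is 2.62 Å long (bond order 0.04), H7-N4 is 1.98 Å long (0.05), C7-H7 is 1.11 Å long (0.88).

The top of the path is the next thing to ask about. How high is it? The calculation gives a 30.8 kcal/mol barrier in electronic energy above the complex of the two partners at B3LYP-D3(BJ)/def2-SVP in the gas phase. On the same geometries, the second method returns a 37.2 kcal/mol barrier in electronic energy above the complex of the two partners at ωB97M-V/def2-TZVP//B3LYP-D3(BJ)/def2-SVP in the gas phase. On the height, the blind forecast of 27.0 kcal/mol for the barrier in electronic energy above the complex of the two partners at B3LYP-D3(BJ)/def2-SVP in the gas phase lies 3.8 kcal/mol under the calculated value.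

Where along the stretch does that top stand? In the computed path, the transition state comes at 46% of the stretch of the path in which the bonds change. The blind forecast that the transition state would be central holds: judged by how far the bond changes have come, the transition state is central.

Which of the bonds moves when? For the carbon-carbon bond, C6-C2 reaches half of its change at 56% of the stretch of the path in which the bonds change, and for the bond that gives up the hydrogen, C7-H7 reaches half of its change at 44% of that stretch. Turning to the sequence: the blind forecast that C6-C2 would change before C7-H7 along the path has the numbers leaning against it: they put C7-H7 ahead, though not by enough on every measure for a firm call.

Does anything interrupt the passage between the two ends? As to the shape of the path, the forecast that the path would run in one stage holds: along the path the bonds change in one stage.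

Finally the product end, where the place of H7 and the length of the new carbon-carbon link are the things to check: 99% into the stretch of the path in which the bonds change, the electronic energy at B3LYP-D3(BJ)/def2-SVP in the gas phase stands at 1.8 kcal/mol above the complex of the two partners; C6-C2 is 1.73 Å long (bond order 0.84), H7-N4 is 1.02 Å long (0.89), C7-H7 is 2.13 Å long (0.03).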